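What could the forecaster see, and what not? It saw the two drawn molecules, the list of bonds that change, and the question put to it. It saw no energy, no length and no bond order from any calculation. To name the two molecules: partner A is `[CH2:2]=[CH:3]C(F)(F)F`, which bears C2 and C3, and partner B is `C[C:8](=[O:9])[O:7][OH:5]`, which bears O5, O7, C8, O9 and H5.

The drawn structures already tell what has to happen. O5 must leave the peroxide and bridge the two alkene carbons, so C2-O5 forms and C3-O5 forms, and a three-membered ring with one oxygen results. O5-O7 breaks. O5-H5 breaks and H5-O9 forms, so the hydrogen changes from one oxygen to another within the same molecule, and acetic acid is released. The trifluoromethyl group stands on C3.

From this the forecaster reasoned as follows. It pictured O5 as an electrophile that would attack the double bond. The forecaster thought that the trifluoromethyl group would drain the double bond of electron density. The barrier should therefore lie above that of an alkene without such a group, and the forecaster judged that the underlying barrier would otherwise be moderate. It also reasoned that further reorganisation of the bonds would be needed before any stabilisation set in, and it guessed a central transition state. The oxygen-oxygen bond was expected to be stretched beyond its usual peroxide length at that point. The hydrogen was expected still to sit on O5 while leaning toward O9, so that its distance to O9 should be that of a close contact and no bond yet.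

What has to be known to test this? A sceptic begins with geometry. How long is the peroxide bond to begin with, and how long at the saddle point? The optimised structures have O5-O7 at 1.43 Å at the reactant end of the path and then O5-O7 at 1.86 Å at the transition state. On this distance, the forecast of 1.90 Å for O5-O7 is 0.04 Å longer than the calculated value and counts as a hit.

Where is the hydrogen at that moment? The saddle point shows O5-H5 at 1.04 Å and H5-O9 at 1.50 Å. The forecast of 1.65 Å for H5-O9 is 0.15 Å longer than the calculated value and counts as a hit.

And the two new bonds to carbon? In the computed geometry, C3-O5 at the transition state, 2.02 Å, is longer than C2-O5, 1.97 Å.

Is this really a saddle point for the transfer of oxygen? The structure has a single imaginary frequency of 491i cm-1. As for what moves in that mode, of the stretching of the several forming and breaking bonds in the imaginary mode, O5-O7 makes up 30%, while of the stretching of the several forming and breaking bonds in the imaginary mode, O5-H5 makes up 2%.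

Lengths alone do not say how far a bond has come, and for that a measure must be agreed: by bond order is meant the Wiberg bond order in the IAO basis, by charge the IAO charge, at B3LYP-D3(BJ)/def2-SVP. For the peroxide bond, O5-O7 has made 49% of its change in bond order at the transition state. For the bonds to carbon, C2-O5 has made 42% of its change in bond order, and C3-O5 has made 37% of its change in bond order. For the hydrogen, H5-O9 has made 22% of its change in bond order, and O5-H5 has made 19% of its change in bond order. Does the path fall into separate parts? In the calculation, the path runs in one stage, and along the path O5-H5 lags behind O5-O7.

Does charge pass between the molecules? By the computed charges, partner A has given up 0.28 e of charge at the transition state. Within the peroxide, O7 carries a charge of -0.16 e on O7 at the reactant end of the path and a charge of -0.34 e on O7 at the transition state.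

What do the bonds say as a whole? On average the several forming and breaking bonds stand at 34% of their change in bond order. Concerning the place of the saddle point along the path, the blind forecast that the transition state would be central does not hold: this is an early transition state.

There remains the height, and an energy means nothing until its convention is fixed: unless something else is named, an energy here is an electronic energy at ωB97M-V/def2-TZVP on geometries from B3LYP-D3(BJ)/def2-SVP in the gas phase, and a barrier is counted from the complex of the two partners. The products end is characterised by a reaction energy in electronic energy between the minima at the two ends of the path at ωB97M-V/def2-TZVP//B3LYP-D3(BJ)/def2-SVP in the gas phase that comes to -55.0 kcal/mol. The climb comes out as a barrier of 32.6 kcal/mol in electronic energy above the complex of the two partners at ωB97M-V/def2-TZVP//B3LYP-D3(BJ)/def2-SVP in the gas phase. For this height, the blind forecast of 22.0 kcal/mol for the barrier in electronic energy above the complex of the two partners at ωB97M-V/def2-TZVP//B3LYP-D3(BJ)/def2-SVP in the gas phase lies 10.6 kcal/mol under the calculated value.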